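Groups on the reacting atoms, read off the step as drawn: `COC(OC)/[C:7](=[N:9]\C)[O:2][c:3]1ccccc1>>COC(OC)[C:7]([N:9](C)[c:3]1ccccc1)=[O:2]`. The step drawn here, read from left to right, is a Chapman rearrangement.

The reactant is an imidate. C7 carries a double bond to N9, a single bond to O2, and a dimethoxymethyl group: one carbon with one hydrogen and two methoxy groups on it. That acetal carbon is the sole carbon substituent on C7, and none of its bonds is among those that change. N9 bears a methyl group and is otherwise bonded only to C7. O2 links C7 to C3, and C3 is the ring carbon of a phenyl group. The phenyl ring has six carbons. Five of them carry hydrogen and the sixth carries the oxygen. Written out, the reacting atoms make an open chain with C3 at one end and N9 at the other: C3, O2, C7, N9. No formal charge is drawn on either side, and the step has one reactant and one product, so the two are isomers.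

Two bonds are made or lost outright. C3-N9 forms and C3-O2 breaks, which hands the phenyl ring from O2 to N9. In the same step, O2-C7 rises to a double bond and C7-N9 drops to a single bond. What is new in the product is the tertiary amide: O2 is now a carbonyl oxygen bonded to C7 alone, and N9 bears the methyl group, the phenyl ring and C7.

On geometries from B3LYP-D3(BJ)/def2-SVP throughout: electronic energies in the gas phase, with barriers from the reactant at its lowest located minimum. At B3LYP-D3(BJ)/def2-SVP this step's barrier is 41.1 kcal/mol, at B3LYP-D3(BJ)/def2-TZVP 40.6 kcal/mol: a move by -0.5 kcal/mol. For that change the class's median is -0.5 kcal/mol over 102 steps computed alike; eight of ten lie between -1.8 kcal/mol and +0.1 kcal/mol; this step lies inside that span. A small median move, -0.5 kcal/mol: on a next step of this class computed alike allow for 1.3 kcal/mol around the barrier at B3LYP-D3(BJ)/def2-SVP with the median added: so near the sum came to the barrier at B3LYP-D3(BJ)/def2-TZVP in eight of ten or more of these steps. For this step too the sum came within the allowance: 40.6 kcal/mol, 0.0 kcal/mol from its barrier at B3LYP-D3(BJ)/def2-TZVP.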